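`c1c2oc(c(c(c2[c:4](OCCc2sccc2)[cH:7][c:2]1O)C)N1CCN(C)CC1)=O.[CH3:5]`

Notes for later. The forecaster thought first of the ring carbon C7 between the oxygen-bearing carbons C2 and C4. The step as drawn: `c1c2oc(c(c(c2[c:4](OCCc2sccc2)[cH:7][c:2]1O)C)N1CCN(C)CC1)=O.[CH3:5]>>c1(sccc1)CCO[C:4]1[C@@H:7]([CH3:5])[C:2](O)=Cc2oc(=O)c(c(c21)C)N1CCN(CC1)C`. The step is an addition of a small carbon radical to a carbon of a six-membered aromatic ring. C7-C5 is the one bond drawn as forming, and none is drawn as breaking. C2 carries the hydroxyl group and C4 carries the ether oxygen with its sulfur-ring chain; C7 sits between them with its hydrogen. In the product as drawn, C7 carries the methyl carbon C5 and its hydrogen, and C4 carries the unpaired electron. C7-C4 and C2-C7 drop to single bonds in that drawing.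

The forecaster pictured C7 going from flat to tetrahedral as the new bond forms. It expected the unpaired electron to spread over a ring system that includes C2 and C4. The forecaster reasoned that the main cost would be giving up the aromatic stabilization of the ring. It expected the early gain from the forming bond to offset part of that. The forecaster assumed a reference barrier from additions of this radical to simple arenes. It thought the oxygen groups on C2 and C4 should stabilize the adduct radical. It also reasoned that the fused lactone ring should make this ring less strongly aromatic than benzene. Dispersion attraction from the large substrate should lower the energy of the transition state as well. The forecaster concluded that these effects should bring the barrier slightly under that reference. The forecaster expected an exothermic addition with an early transition state, and it inferred a long forming C7-C5 bond.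

Now to the calculation: the measure is gas-phase electronic energy, from the isolated molecules. Both energies and geometries rest on a neural network potential named OrbMol v2. The calculation finds an 8.9 kcal/mol barrier for this addition. The blind forecast of 8.0 kcal/mol for the barrier ended up 0.9 kcal/mol too low. The energy of the whole step comes to a -13.5 kcal/mol reaction energy between the isolated, relaxed molecules of the two sides. The barrier belongs to one initial conformer.

The ring around C7 shows C7-C4 measuring 1.38 Å at the path's reactant end and C2-C7 at 1.40 Å at the reactant end of the path. Next come C7-C4 at 1.41 Å in the transition state and C2-C7 at 1.42 Å at the saddle point. The third picture has a C7-C4 separation of 1.51 Å at the product end and C2-C7 at 1.49 Å at the product end. The new bond appears with C7-C5 of length 1.55 Å at the product end. The distance to ask about is C7-C5 at 2.15 Å at the transition state. The forecast of 2.30 Å for C7-C5 lay 0.15 Å too long. The potential stands in for ωB97M-V in def2-TZVPD. One shift fitted to DFT on like steps raised the energy of the separated reactants by four tenths of a kcal/mol.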